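`C=[C:4]=[C:5]([C-:1]=[NH2+:6])[C:3](N)=O`

Two bonds carry the change as drawn: C3-C1 forms and C3-C5 breaks. The reactant is `C=[C:4]=[C:5]([C-:1]=[NH2+:6])[C:3](N)=O`, in which C5 holds three carbon neighbours: the allene carbon C4, the carbon C1 with its formal negative charge, and the amide carbon C3. C1 is joined in turn to N6, which is drawn with a formal positive charge and a double bond to C1. The product is `C=[C:4]=[C:5]=[C:1]([C:3](N)=O)[NH2:6]`. There the amide group stands on C1, N6 is a plain amino group, and C5 has become one link of a chain of cumulated double bonds. The amide carbon thus moves from one carbon to its direct neighbour, and the three atoms C1, C3 and C5 make up the ring of three atoms that the transition state closes.

The drawn structures also show two further changes. C1-N6 drops to a single bond, and C1-C5 rises to a double bond.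

The drawings leave several things open. Where do the migrating carbon and its two partners stand at the two ends of the stretch in which the bonds change? Where in that stretch does the transition state lie? Does the shift run in one stage or in two? And how high is the barrier?

Two conventions are needed for what comes next. In this discussion, by bond order is meant the Wiberg bond order in the IAO basis, by charge the IAO charge. As for energies, unless something else is named, an energy here is an electronic energy at B3LYP-D3(BJ)/def2-SVP in the gas phase, and a barrier is counted from the minimum at the reactant end of the path.

The place to look at the reactant end is the amide carbon and its distances to C5 and to C1. The calculation gives that at 1% of the stretch of the path in which the bonds change the electronic energy at B3LYP-D3(BJ)/def2-SVP in the gas phase is 19.1 kcal/mol above the minimum at the reactant end of the path, with C3-C1 at 2.35 Å (bond order 0.03), C3-C5 at 1.55 Å (0.86).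

The next matter is the saddle point itself and its place between the two ends. According to the calculation, the transition state comes at 47% of the stretch of the path in which the bonds change, and judged by how far the bond changes have come, the transition state is central. For the two bonds of the migrating carbon, C3-C5 is half changed at 46% of the stretch of the path in which the bonds change, while C3-C1 is half changed at 54% of that stretch. As to the course of the shift, along the path the bonds change in one stage.

The height of the saddle point is the quantity that governs the step. For it the calculation gives a barrier of 40.2 kcal/mol in electronic energy above the minimum at the reactant end of the path at B3LYP-D3(BJ)/def2-SVP in the gas phase. A single-point treatment on the same geometries gives a barrier of 44.4 kcal/mol in electronic energy above the minimum at the reactant end of the path at ωB97M-V/def2-TZVP//B3LYP-D3(BJ)/def2-SVP in the gas phase.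

What remains is the product end, where the same two distances from C3 are again the thing to inspect, now with the amide group on its new carbon. The calculation finds that at 99% of the stretch of the path in which the bonds change the electronic energy at B3LYP-D3(BJ)/def2-SVP in the gas phase is -0.7 kcal/mol above the minimum at the reactant end of the path, with C3-C1 at 1.56 Å (bond order 0.88), C3-C5 at 2.24 Å (0.04).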